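`O=[N+]([O-])c1cccc(S[C:8]([O:7][CH2:9][CH:4]=[CH2:3])=[S:2])c1`

Let us start with what hangs on the reacting atoms. C8 carries S2 by a double bond, O7 by a single bond, and a second sulfur that bears a phenyl ring with a nitro group meta to that sulfur. O7 carries a plain allyl group: C9 is the methylene next to oxygen, C4 is the internal alkene carbon, and C3 is the terminal methylene. Let us write the step out: `O=[N+]([O-])c1cccc(S[C:8]([O:7][CH2:9][CH:4]=[CH2:3])=[S:2])c1>>O=[N+]([O-])c1cccc(S[C:8](=[O:7])[S:2][CH2:3][CH:4]=[CH2:9])c1`.

The step drawn here, read from left to right, is a concerted [3,3] rearrangement of an O-allylic thiono compound to the S-allylic thiolo compound.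

From the drawing we read that S2-C3 forms and O7-C9 breaks, while C8-O7 rises to a double bond and S2-C8 drops to a single bond. In the allyl part, C9-C4 rises to a double bond and C4-C3 drops to a single bond. At the saddle point the reacting atoms form a ring of six atoms, in a chair.

What should we look for from the structures alone? The forecaster reasoned that the step trades a weak carbon-sulfur double bond for a strong carbon-oxygen double bond. The step should therefore run clearly downhill. The forecaster thought that the large and soft sulfur should reach readily for the alkene terminus. It reasoned that conjugation with the thiocarbonyl should already weaken the bond from oxygen to the allyl group. The forecaster judged that the nitro group would pull charge toward C8 and lower the barrier a little.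

For the energies that come next, the level is ωB97M-V/def2-TZVP//B3LYP-D3(BJ)/def2-SVP in the gas phase and the energies are given in electronic energy, unless something else is named; a barrier is counted from the reactant at its lowest located minimum.

How high is the climb? The calculation gives a barrier in electronic energy above the reactant at its lowest located minimum at ωB97M-V/def2-TZVP//B3LYP-D3(BJ)/def2-SVP in the gas phase that comes to 28.3 kcal/mol. The blind forecast of 26.0 kcal/mol for the barrier in electronic energy above the reactant at its lowest located minimum at ωB97M-V/def2-TZVP//B3LYP-D3(BJ)/def2-SVP in the gas phase was 2.3 kcal/mol too low.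

Now we walk through the kinds of energy. Our next stop is a barrier in electronic energy with zero-point energy above the reactant at its lowest located minimum at ωB97M-V/def2-TZVP//B3LYP-D3(BJ)/def2-SVP in the gas phase that comes to 27.0 kcal/mol. Then we reach a barrier in enthalpy above the reactant at its lowest located minimum at ωB97M-V/def2-TZVP//B3LYP-D3(BJ)/def2-SVP in the gas phase that comes to 26.7 kcal/mol.

The free energy of activation is the difference in free energy between the saddle point and the reactant, the enthalpy of activation with temperature times the entropy of activation taken off.

Here we find a barrier in free energy (harmonic, 1 atm) above the reactant at its lowest located minimum at ωB97M-V/def2-TZVP//B3LYP-D3(BJ)/def2-SVP in the gas phase that comes to 27.4 kcal/mol. Treating the soft vibrations differently leaves a barrier in free energy (low modes after Grimme, 1 atm) above the reactant at its lowest located minimum at ωB97M-V/def2-TZVP//B3LYP-D3(BJ)/def2-SVP in the gas phase that comes to 27.3 kcal/mol. Changing the standard state brings a barrier in free energy (harmonic, 1 M) above the reactant at its lowest located minimum at ωB97M-V/def2-TZVP//B3LYP-D3(BJ)/def2-SVP in the gas phase that comes to 27.4 kcal/mol. With both changes we have a barrier in free energy (low modes after Grimme, 1 M) above the reactant at its lowest located minimum at ωB97M-V/def2-TZVP//B3LYP-D3(BJ)/def2-SVP in the gas phase that comes to 27.3 kcal/mol.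

Now the method, on unchanged structures. Keeping the structures of the saddle point and of the minima on both sides as B3LYP-D3(BJ)/def2-SVP gave them, the barrier in electronic energy above the reactant at its lowest located minimum in the gas phase is 24.1 kcal/mol at B3LYP-D3(BJ)/def2-SVP, 25.6 kcal/mol at B3LYP/6-31G(d), 28.9 kcal/mol at M06-2X/def2-TZVP, 28.9 kcal/mol at ωB97X-D/def2-TZVP and 28.3 kcal/mol at ωB97M-V/def2-TZVP.

Taken one at a time, going from B3LYP-D3(BJ)/def2-SVP to B3LYP/6-31G(d)//B3LYP-D3(BJ)/def2-SVP, in electronic energy in the gas phase, raises the barrier, counted from the reactant at its lowest located minimum, by 1.5 kcal/mol. Likewise, going from B3LYP-D3(BJ)/def2-SVP to M06-2X/def2-TZVP//B3LYP-D3(BJ)/def2-SVP, in electronic energy in the gas phase, raises the barrier, counted from the reactant at its lowest located minimum, by 4.8 kcal/mol. In the same way, going from B3LYP-D3(BJ)/def2-SVP to ωB97X-D/def2-TZVP//B3LYP-D3(BJ)/def2-SVP, in electronic energy in the gas phase, raises the barrier, counted from the reactant at its lowest located minimum, by 4.8 kcal/mol.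

Where does the step lead? The path ends at a reaction energy in electronic energy between the minima at the two ends of the path at ωB97M-V/def2-TZVP//B3LYP-D3(BJ)/def2-SVP in the gas phase that comes to -20.8 kcal/mol. Beside it stands a reaction energy in electronic energy between the minima at the two ends of the path at B3LYP-D3(BJ)/def2-SVP in the gas phase that comes to -19.5 kcal/mol. Then comes a reaction energy in electronic energy between the separate, relaxed molecules of the two sides at ωB97M-V/def2-TZVP//B3LYP-D3(BJ)/def2-SVP in the gas phase that comes to -14.9 kcal/mol. The blind forecast of -17.0 kcal/mol for the reaction energy in electronic energy between the separate, relaxed molecules of the two sides at ωB97M-V/def2-TZVP//B3LYP-D3(BJ)/def2-SVP in the gas phase was 2.1 kcal/mol too low.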